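At the reactant end of the path stands a four-membered ring, drawn here with its open-chain counterpart: `C[C@@H:9]1[C:1](=O)[CH:5]=[C:7]1c1ccccc1>>C/[CH:9]=[C:7](\c1ccccc1)[CH:5]=[C:1]=O`. Four carbon atoms make up the ring. C1 is the carbonyl carbon, with the oxygen doubly bonded to it. C5 bears one hydrogen and is joined to C7 by the double bond of the ring. C7 bears the phenyl group. C9 bears the methyl group and one hydrogen, and it is joined to both C1 and C7. The step drawn here, read from left to right, is an electrocyclic ring opening of a cyclobutenone to a vinylketene.

Setting the two sides of the drawing against each other shows what must change. C1-C9 breaks, and with that the ring is open. C1-C5 rises to a double bond, so C1 stands in the drawn product as the central carbon of the ketene unit, with double bonds to C5 and to the oxygen. C7-C9 rises to a double bond, and C5-C7 drops to a single bond. The open chain runs from the methyl group through C9, C7 and C5 to C1 and on to the oxygen, with the phenyl group still on C7.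

What the drawing leaves open is how the energy and the bonds run between these two ends. Energies are given in electronic energy at B3LYP-D3(BJ)/def2-SVP in the gas phase, unless something else is named, and a barrier is counted from the minimum at the reactant end of the path. Bond orders are Wiberg bond orders in the IAO basis. The atoms to look at are C1 and C9, the pair whose bond breaks. In the calculation, once 6% of the stretch of the path in which the bonds change lies behind, the electronic energy at B3LYP-D3(BJ)/def2-SVP in the gas phase has come to 11.8 kcal/mol above the minimum at the reactant end of the path; C1-C9 measures 1.68 Å (bond order 0.85).

Where does the transition state lie? The transition state lies at 53% of the stretch of the path in which the bonds change. Is that position early, central or late? Early or late is judged here by the bond order: the breaking bond has come 56% of its way at the transition state (early under 40%, late over 60%), which makes it central; the place on the way, in per cent of the stretch, is a second measure. At what point of the stretch does C1-C9 reach the middle of its change? C1-C9 has made half of its change by 49% of the stretch of the path in which the bonds change. The path has a single stage.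

How high does the transition state stand above the four-membered ring? The climb comes out as a 25.2 kcal/mol barrier at B3LYP-D3(BJ)/def2-SVP in the gas phase, in electronic energy, above the minimum at the reactant end of the path, with a 28.0 kcal/mol barrier at ωB97M-V/def2-TZVP//B3LYP-D3(BJ)/def2-SVP in the gas phase, in electronic energy, above the minimum at the reactant end of the path beside it.

C1 and C9 remain the atoms to look at on the far side of the transition state. There, once 99% of the stretch of the path in which the bonds change lies behind, the electronic energy at B3LYP-D3(BJ)/def2-SVP in the gas phase has come to 14.8 kcal/mol above the minimum at the reactant end of the path; C1-C9 measures 2.50 Å (bond order 0.10). At 99% of that stretch the path is not yet at its end: the energy there lies 12.2 kcal/mol above the minimum at the product end of the path. The calculation gives a 2.6 kcal/mol reaction energy at B3LYP-D3(BJ)/def2-SVP in the gas phase, in electronic energy, between the minima at the two ends of the path.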